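`CC(C)(C)[C:4]#[N+:1][N-:6]C.CC[C:9]#[CH:8]`

Let us start with what you can read off the drawing. On the left you have a chain of three atoms: C4, N1 and N6. C4 carries a tert-butyl group and is joined to N1 by a triple bond. N1 bears the formal plus charge, and N6 bears the formal minus charge and a methyl group. The other partner is a chain of four carbons with a triple bond at its end: C8 carries a hydrogen, and C9 carries an ethyl group. Here is the whole step with its labels: `CC(C)(C)[C:4]#[N+:1][N-:6]C.CC[C:9]#[CH:8]>>CC[c:9]1[n:6](C)[n:1][c:4](C(C)(C)C)[cH:8]1`. As drawn, from left to right, this step is a 1,3-dipolar cycloaddition of a nitrile imine to an alkyne.

Now compare the two sides, and you can see what has to happen. On the right, C4 still has its tert-butyl group and is bonded to C8. N6 still has its methyl group and is bonded to C9. So two bonds form, C4-C8 and N6-C9. The product as drawn holds a ring of five atoms. Walk round it with me: C9, N6, N1, C4, C8, and back to C9. Notice where the groups end up. C9, with its ethyl group, is bonded to N6, with its methyl group, and C8, with its hydrogen, links C4 to C9. Keep your eye on those labels from here on.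

For what comes next, here the level is B3LYP-D3(BJ)/def2-SVP in the gas phase, energies are told in electronic energy and a barrier is measured from the complex of the two partners, save where something else is named. Charges are IAO charges and bond orders are Wiberg bond orders in the IAO basis.

Take the pair C4 and C8 and the pair N6 and C9 at the opening of the stretch. 1% into the stretch of the path in which the bonds change, the electronic energy at B3LYP-D3(BJ)/def2-SVP in the gas phase stands at 7.4 kcal/mol above the complex of the two partners; C4-C8 is 2.62 Å long (bond order 0.07), N6-C9 is 2.69 Å long (0.06).

How high is the barrier? The calculation finds a barrier that comes to 9.8 kcal/mol in electronic energy above the complex of the two partners at B3LYP-D3(BJ)/def2-SVP in the gas phase. Right beside it stands a barrier that comes to 11.5 kcal/mol in electronic energy above the complex of the two partners at ωB97M-V/def2-TZVP//B3LYP-D3(BJ)/def2-SVP in the gas phase.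

Where does the transition state lie? The transition state lies at 22% of the stretch of the path in which the bonds change. How far have the two forming bonds come there? Early or late is judged here by the bond orders: on average the two forming bonds have come 15% of their way at the transition state (early under 40%, late over 60%), which makes it early; the place on the way, in per cent of the stretch, is a second measure. The path has a single stage.

And C4-C8 and N6-C9 on the far side of the transition state? 75% into the stretch of the path in which the bonds change, the electronic energy at B3LYP-D3(BJ)/def2-SVP in the gas phase stands at 47.2 kcal/mol below the complex of the two partners; C4-C8 is 1.60 Å long (bond order 1.06), N6-C9 is 1.79 Å long (0.89). The path goes on beyond the point at 75% of that stretch: the energy there is still 57.9 kcal/mol above the minimum at the product end of the path. For the step as a whole, the calculation gives a -105.1 kcal/mol reaction energy in electronic energy between the minima at the two ends of the path at B3LYP-D3(BJ)/def2-SVP in the gas phase.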